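Bonds to make and break, read off the labels in the step as drawn: `CN(C)C(=O)[C@@H:7](C)[CH2:6][O:1][CH:5]=[O:3]>>CN(C)C(=O)[C:7](C)=[CH2:6].[O:1]=[CH:5][OH:3]`. The step drawn here, read from left to right, is an ester pyrolysis (syn elimination of an acid from a carboxylic or carbonic ester). One bond forms, H7-O3. Two bonds break, H7-C7 and C6-O1. Three others change their order: C7-C6 rises to a double bond, O1-C5 rises to a double bond, and C5-O3 drops to a single bond.

The reactant is one molecule with two carbonyl groups, an amide and an ester. C7 is its stereocentre: it carries H7, a methyl group, C6 and the carbonyl carbon of the dimethylamide group. C6 is a methylene carbon with two hydrogens of its own, joined to C7 on one side and to O1 on the other. O1 is the ester oxygen, the link between C6 and C5. C5 bears one hydrogen and the double bond to O3, the carbonyl oxygen of the ester. The two methyl groups on the amide nitrogen, the amide carbonyl and the methyl group on C7 stay as drawn on both sides of the arrow. H7 is the one hydrogen on C7, and it is the hydrogen that ends up on O3. At the saddle point the reacting atoms C7, C6, O1, C5, O3 and H7 form a ring of six atoms.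

Two molecules come out of the step. One is an unsaturated amide with the new double bond C7-C6, where C6 is now a terminal methylene and C7 bears the methyl group and the amide carbonyl. The other is formic acid, where O1 is now the carbonyl oxygen on C5 and O3 bears the former H7.

Counted from the reactant at its lowest located minimum: electronic energies, gas phase, geometries from B3LYP-D3(BJ)/def2-SVP throughout. 55.0 kcal/mol at M06-2X/def2-TZVP, 53.1 kcal/mol at ωB97M-V/def2-TZVP: this step's barrier moves by -1.9 kcal/mol between the two. In its class, 151 steps computed alike, the same change comes to -2.5 kcal/mol in the median and to between -2.8 kcal/mol and -1.5 kcal/mol in eight of ten: this step lies inside that span. The barrier at M06-2X/def2-TZVP with the class's median added came within 1.0 kcal/mol of the barrier at ωB97M-V/def2-TZVP in eight of ten or more of these steps: allow for as much on a next step of the class. For this step too the sum came within the allowance: 52.5 kcal/mol, 0.6 kcal/mol from its barrier at ωB97M-V/def2-TZVP; with nothing added the two barriers lie 1.9 kcal/mol apart; this step is itself among the 151 steps counted.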